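The forecaster could see two structures, the bonds that change, the level of theory and the medium. It could see no energy, no length, no charge and no orbital from the calculation. Here is the step it was shown: `CC(=O)[N-:2]/[N+:3](C)=[N:8]/C.CCO[C:1]#[CH:4]>>CCO[C:1]1=[CH:4][N:8](C)[N:3](C)[N:2]1C(C)=O`.

The step drawn here, read from left to right, is a 1,3-dipolar cycloaddition of an azimine to an alkyne.

Partner A is `C/[N:8]=[N+:3](\C)[N-:2]C(C)=O`, which bears N2, N3 and N8, and partner B is `[CH:4]#[C:1]OCC`, which bears C1 and C4.

Reading the drawing, N3 sits between N2 and N8. N2 carries the acetyl group and the formal negative charge, while N3 carries a methyl and the formal positive charge. N8 carries the other methyl. On the alkyne, C1 carries the ethoxy group and C4 is the bare end with its hydrogen. Two new bonds have to close, N8-C4 and N2-C1, and N8-N3 drops to a single bond while C4-C1 drops from a triple to a double bond. The product is a five-membered ring.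

From these structures the forecaster reasoned that the acyl group would tie up the lone pair on N2. The forecaster judged N8 to be the more electron-rich end of the dipole, probably mistakenly, as that end is more likely the formally negative N2. It expected N8 to pair with C4, which it mistook for the alkyne end with the largest share of the empty orbital; the ethoxy donor in fact makes C4 the nucleophilic end and C1 the electrophilic one. The forecaster concluded that N8-C4 should be the shorter bond at the transition state, and that N2-C1 should be the longer one.

On the energy, the forecaster thought that a triple bond would be reluctant to distort. It expected the polarised alkyne and the reactive dipole to keep the barrier in check. The forecaster reasoned that forming two bonds and a ring should make the step strongly exothermic. The forecaster concluded that the transition state should lie early.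

What, then, does the top of the climb look like? The calculation locates a saddle point with a single imaginary frequency of 335i cm-1, and of the stretching of the two forming bonds in the imaginary mode, N8-C4 makes up 60%. The optimised structure there has N8-C4 measuring 2.18 Å at the transition state. The forecast of 2.15 Å for N8-C4 is 0.03 Å shorter than the calculated value and counts as a hit.

Turning to the other new bond, the same structure has N2-C1 measuring 2.15 Å. The forecast of 2.45 Å for N2-C1 is 0.30 Å longer than the calculated value. Set side by side, N8-C4 at the transition state, 2.18 Å, and N2-C1, 2.15 Å, are about the same.

How far has the chemistry got by this point? By bond order is meant the Wiberg bond order in the IAO basis, by charge the IAO charge, at B3LYP-D3(BJ)/def2-SVP. The two new bonds stand with N8-C4 with a bond order of 0.31 at the transition state and N2-C1 with a bond order of 0.29. The bonds of the starting molecules still show N8-N3 with a bond order of 1.40 and C4-C1 with a bond order of 2.38. On average the two forming bonds stand at 29% of their change in bond order. The blind forecast that the transition state would be early holds: this is an early transition state.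

Over the whole path, along the path the bonds change in one stage, and along the path N8-C4 and N2-C1 change together. On the orbital side, the gap from the HOMO of partner A to the LUMO of partner B at B3LYP-D3(BJ)/def2-SVP, 7.7 eV, is larger than the gap from the HOMO of partner B to the LUMO of partner A at B3LYP-D3(BJ)/def2-SVP, 4.5 eV.

That leaves the energy, the number a chemist planning this step asks for. Unless the sentence names something else, read every energy as electronic energy at ωB97M-V/def2-TZVP on geometries from B3LYP-D3(BJ)/def2-SVP in the gas phase and every barrier as measured from the separated molecules.

Next comes the price of shaping each partner for the saddle point. The electronic distortion energy of partner B at B3LYP-D3(BJ)/def2-SVP in the gas phase, 11.6 kcal/mol, is larger than that of partner A, 6.6 kcal/mol. The full balance at that geometry runs like this: the 6.6 kcal/mol of electronic energy to distort partner A, the 11.6 kcal/mol of electronic energy to distort partner B and the electronic interaction energy of -11.6 kcal/mol between them add up to the barrier of 6.6 kcal/mol in electronic energy above the separated molecules at B3LYP-D3(BJ)/def2-SVP in the gas phase.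

Across the whole step, the two sides are separated by a reaction energy that comes to -70.4 kcal/mol between the separate, relaxed molecules of the two sides, in electronic energy at ωB97M-V/def2-TZVP//B3LYP-D3(BJ)/def2-SVP in the gas phase.

The climb itself, for the step as drawn, is a barrier that comes to 13.1 kcal/mol above the separated molecules, in electronic energy at ωB97M-V/def2-TZVP//B3LYP-D3(BJ)/def2-SVP in the gas phase. The blind forecast of 15.0 kcal/mol for the barrier in electronic energy above the separated molecules at ωB97M-V/def2-TZVP//B3LYP-D3(BJ)/def2-SVP in the gas phase lies 1.9 kcal/mol over the calculated value and counts as a hit.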